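The bonds to be made and broken are read from `CC(N)(C#N)[C:8](O)=[O:3].[H][H]>>CC(N)(C#N)[CH:8](O)[OH:3]`, with the atoms of dihydrogen here called Ha and Hb: C8-Ha and O3-Hb form, Hb-Ha breaks, and C8-O3 drops to a single bond. A carbon-hydrogen bond forms, a hydrogen-oxygen bond forms, a hydrogen-hydrogen bond breaks and a carbon-oxygen double bond becomes a single bond: this pattern the step shares with the other members of its class, steps that start from two molecules, all from a public data set, all recomputed at one level. The class takes in which changing bonds share an atom and leaves out all else in a structure; in size the members go up to 9 non-hydrogen atoms.

Which molecules meet? One is a carboxylic acid, uncharged as drawn. Its carboxyl carbon C8 bears the doubly bonded oxygen O3, a hydroxyl group and a carbon neighbour, and it carries no hydrogen. That neighbour bears a methyl group, an amino group and a cyano group. O3 is bonded to C8 alone. The other molecule is dihydrogen, the two atoms Hb and Ha joined to each other and to nothing else.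

Which atoms make up the reacting set? They are C8, O3, Hb and Ha, and at the saddle point they form a ring of four atoms.

What is new in the product? C8 now bears Ha and two hydroxyl groups, one of them O3 with Hb on it, and the product is a diol on a single carbon.

Both barriers count from the separated molecules, at B3LYP-D3(BJ)/def2-SVP in the gas phase, with geometries and harmonic frequencies of that level; in this class two molecules meet at the saddle point. No vibration is ever at rest; what all of them keep at absolute zero is the zero-point energy, and its change enters the barrier. The electronic barrier of this step, 66.8 kcal/mol, becomes 68.6 kcal/mol with zero-point energy: the correction amounts to +1.8 kcal/mol. 44 steps of the class are counted: their median correction is +1.8 kcal/mol, and four of five run from +1.1 kcal/mol to +3.0 kcal/mol; this step's correction lies inside that range. With 1.8 kcal/mol added, the electronic barrier met the barrier with zero-point energy within 1.2 kcal/mol in at least four of five counted steps; the same serves for a further step of the class. Here: 66.8 kcal/mol plus 1.8 kcal/mol makes 68.6 kcal/mol, against 68.6 kcal/mol computed: 0.0 kcal/mol apart, inside the margin.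

How often such an estimate holds was counted on some computed cases of the class; for further cases it may hold less often.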